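Student: How far does the barrier of this step differ from one level of theory to the next?

Tutor: Let us look at the structures as drawn before any energy, and take them atom by atom: `COC[C:7]#[N+:3][C-:9](C)[CH:1]=[CH2:4]>>COC[C:7]1=[N:3][C:9](C)=[CH:1][CH2:4]1`. On the left, C7 carries the methoxymethyl group and is tied to N3 by a triple bond. N3 bears the positive charge. Next to it stands C9, which bears the negative charge, a methyl group and a vinyl group made of C1 and C4, with C4 as the methylene end.

The step drawn here, read from left to right, is a 1,5-electrocyclisation of a C-vinyl nitrile ylide.

On the right stands a five-membered ring with one nitrogen in it. Reading across the arrow, C7-C4 forms, C7-N3 drops to a double bond, C9-C1 rises to a double bond, and C1-C4 drops to a single bond.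

The saddle point and the minima on both sides were optimised at B3LYP-D3(BJ)/def2-SVP, and each of the other levels is a single point on those structures. Three questions are open now. How high is the barrier at the geometry's own level? What does each of the other levels give? How far does each value stand from the first one?

The level is B3LYP-D3(BJ)/def2-SVP in the gas phase, the energies are given in electronic energy and a barrier is counted from the reactant at its lowest located minimum, unless something else is named. The geometry's own level gives a barrier that comes to 12.3 kcal/mol above the reactant at its lowest located minimum, in electronic energy at B3LYP-D3(BJ)/def2-SVP in the gas phase. Changing only the basis set brings us to a barrier that comes to 11.3 kcal/mol above the reactant at its lowest located minimum, in electronic energy at B3LYP-D3(BJ)/6-31G(d)//B3LYP-D3(BJ)/def2-SVP in the gas phase. A new functional with a new basis set comes next, with a barrier that comes to 12.9 kcal/mol above the reactant at its lowest located minimum, in electronic energy at M06-2X/6-311+G(d,p)//B3LYP-D3(BJ)/def2-SVP in the gas phase. The next single point has a barrier that comes to 11.5 kcal/mol above the reactant at its lowest located minimum, in electronic energy at PBE0-D3(BJ)/def2-TZVP//B3LYP-D3(BJ)/def2-SVP in the gas phase. Of the final pair, which share a functional, the first has a barrier that comes to 11.3 kcal/mol above the reactant at its lowest located minimum, in electronic energy at ωB97X-D/6-311+G(d,p)//B3LYP-D3(BJ)/def2-SVP in the gas phase. Its partner has a barrier that comes to 11.9 kcal/mol above the reactant at its lowest located minimum, in electronic energy at ωB97X-D/def2-SVP//B3LYP-D3(BJ)/def2-SVP in the gas phase.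

Now take the whole step, from the open chain to the ring, in the same order of levels. We start with a -41.7 kcal/mol reaction energy between the reactant and the product, each at its lowest located minimum, in electronic energy at B3LYP-D3(BJ)/def2-SVP in the gas phase. The second basis set brings a -44.0 kcal/mol reaction energy between the reactant and the product, each at its lowest located minimum, in electronic energy at B3LYP-D3(BJ)/6-31G(d)//B3LYP-D3(BJ)/def2-SVP in the gas phase. Next on the list stands a -47.8 kcal/mol reaction energy between the reactant and the product, each at its lowest located minimum, in electronic energy at M06-2X/6-311+G(d,p)//B3LYP-D3(BJ)/def2-SVP in the gas phase. After it comes a -47.4 kcal/mol reaction energy between the reactant and the product, each at its lowest located minimum, in electronic energy at PBE0-D3(BJ)/def2-TZVP//B3LYP-D3(BJ)/def2-SVP in the gas phase. The final pair opens with a -49.6 kcal/mol reaction energy between the reactant and the product, each at its lowest located minimum, in electronic energy at ωB97X-D/6-311+G(d,p)//B3LYP-D3(BJ)/def2-SVP in the gas phase. It closes with a -49.9 kcal/mol reaction energy between the reactant and the product, each at its lowest located minimum, in electronic energy at ωB97X-D/def2-SVP//B3LYP-D3(BJ)/def2-SVP in the gas phase.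

That leaves your question itself, taken level by level against the value on the optimised structures. For the basis-set change, in electronic energy in the gas phase, the change from B3LYP-D3(BJ)/def2-SVP to B3LYP-D3(BJ)/6-31G(d)//B3LYP-D3(BJ)/def2-SVP moves the barrier, counted from the reactant at its lowest located minimum, by 1.0 kcal/mol: the two values count as about the same. Turning to the next entry, in electronic energy in the gas phase, the change from B3LYP-D3(BJ)/def2-SVP to M06-2X/6-311+G(d,p)//B3LYP-D3(BJ)/def2-SVP moves the barrier, counted from the reactant at its lowest located minimum, by 0.6 kcal/mol: the two values count as about the same. The one after that runs likewise: in electronic energy in the gas phase, the change from B3LYP-D3(BJ)/def2-SVP to PBE0-D3(BJ)/def2-TZVP//B3LYP-D3(BJ)/def2-SVP moves the barrier, counted from the reactant at its lowest located minimum, by 0.8 kcal/mol: the two values count as about the same. For the first of the final pair, in electronic energy in the gas phase, the change from B3LYP-D3(BJ)/def2-SVP to ωB97X-D/6-311+G(d,p)//B3LYP-D3(BJ)/def2-SVP moves the barrier, counted from the reactant at its lowest located minimum, by 1.0 kcal/mol: the two values count as about the same. And for its partner, in electronic energy in the gas phase, the change from B3LYP-D3(BJ)/def2-SVP to ωB97X-D/def2-SVP//B3LYP-D3(BJ)/def2-SVP moves the barrier, counted from the reactant at its lowest located minimum, by 0.4 kcal/mol: the two values count as about the same.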